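`C[Se@:7](=[O:8])[C@:6](C)(CCC1CC1)[CH3:5]`

Let us start with the groups on the reacting atoms and take our time over them. C6 is a tertiary carbon: it carries Se7, the methyl carbon C5, a second methyl group, and a two-carbon chain that ends in a cyclopropyl ring. Se7 carries O8, drawn as a double bond, and a methyl group of its own. H5 sits on C5, right next to the carbon that holds selenium.

Written out in full, the step is `C[Se@:7](=[O:8])[C@:6](C)(CCC1CC1)[CH3:5]>>C[Se:7][OH:8].C[C:6](CCC1CC1)=[CH2:5]`. As drawn, from left to right, this step is a selenoxide syn elimination. Reading across the arrow, H5-O8 forms, H5-C5 breaks, C6-Se7 breaks, Se7-O8 drops to a single bond, and C5-C6 rises to a double bond. On the right we have two molecules, and C6 of the alkene bears two alkyl groups.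

What should such a step cost? The forecaster judged that the tertiary carbon-selenium bond was weak. It reasoned that this weakness would ease the departure of selenium. It also reasoned that the two alkyl groups would stabilise the new double bond, and that this would help the transition state. A methyl hydrogen should be no especially activated one, yet the forecaster thought the methyl group could rotate freely into place. From this the forecaster inferred a figure for the barrier. For the overall energy, the forecaster argued that weak carbon-selenium and selenium-oxygen bonds were traded for two strong ones, a bond from oxygen to hydrogen and a carbon-carbon pi bond. It concluded that the step should run downhill.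

Now we need numbers on the board, and a convention for them: unless something else is named, an energy here is an electronic energy at ωB97M-V/def2-TZVP on geometries from B3LYP-D3(BJ)/def2-SVP in the gas phase and a barrier is counted from the reactant at its lowest located minimum. For the climb itself, the calculation gives a barrier of 24.7 kcal/mol at ωB97M-V/def2-TZVP//B3LYP-D3(BJ)/def2-SVP in the gas phase, in electronic energy, above the reactant at its lowest located minimum. The blind forecast of 19.0 kcal/mol for the barrier in electronic energy above the reactant at its lowest located minimum at ωB97M-V/def2-TZVP//B3LYP-D3(BJ)/def2-SVP in the gas phase lies 5.7 kcal/mol under the calculated value.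

Where does the count begin? The reactant end of the path is a starting point of its own, and from that minimum we have a barrier of 24.7 kcal/mol at ωB97M-V/def2-TZVP//B3LYP-D3(BJ)/def2-SVP in the gas phase, in electronic energy, above the minimum at the reactant end of the path.

Next we hold the structures still and change only the method. Keeping the structures of the saddle point and of the minima on both sides as B3LYP-D3(BJ)/def2-SVP gave them, the barrier in electronic energy above the reactant at its lowest located minimum in the gas phase is 16.6 kcal/mol at B3LYP-D3(BJ)/def2-SVP, 19.2 kcal/mol at B3LYP-D3(BJ)/def2-TZVP, 23.2 kcal/mol at M06-2X/6-31G(d), 21.1 kcal/mol at PBE0-D3(BJ)/def2-TZVP and 24.7 kcal/mol at ωB97M-V/def2-TZVP. Taking the shifts one at a time, from B3LYP-D3(BJ)/def2-SVP to B3LYP-D3(BJ)/def2-TZVP//B3LYP-D3(BJ)/def2-SVP the barrier, counted from the reactant at its lowest located minimum, rises by 2.6 kcal/mol; both barriers are in electronic energy in the gas phase. Next on the board, from B3LYP-D3(BJ)/def2-SVP to PBE0-D3(BJ)/def2-TZVP//B3LYP-D3(BJ)/def2-SVP the barrier, counted from the reactant at its lowest located minimum, rises by 4.5 kcal/mol; both barriers are in electronic energy in the gas phase. Then we write down the third: from B3LYP-D3(BJ)/def2-SVP to M06-2X/6-31G(d)//B3LYP-D3(BJ)/def2-SVP the barrier, counted from the reactant at its lowest located minimum, rises by 6.6 kcal/mol; both barriers are in electronic energy in the gas phase.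

Last come the continuum models, two for each of two solvents. For one solvent, at B3LYP-D3(BJ)/def2-SVP, in electronic energy, a conductor-like polarizable continuum model of acetonitrile in place of the gas phase raises the barrier, counted from the reactant at its lowest located minimum, by 2.1 kcal/mol, and at B3LYP-D3(BJ)/def2-SVP, in electronic energy, the SMD (solvation model based on density) continuum model of acetonitrile in place of the gas phase raises the barrier, counted from the reactant at its lowest located minimum, by 1.8 kcal/mol. For the other solvent, at B3LYP-D3(BJ)/def2-SVP, in electronic energy, a conductor-like polarizable continuum model of toluene in place of the gas phase raises the barrier, counted from the reactant at its lowest located minimum, by 1.1 kcal/mol, and at B3LYP-D3(BJ)/def2-SVP, in electronic energy, the SMD (solvation model based on density) continuum model of toluene in place of the gas phase moves the barrier, counted from the reactant at its lowest located minimum, by 0.7 kcal/mol: the two values count as about the same.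

That leaves the question of where the step leads. The path ends at a reaction energy of -5.2 kcal/mol at ωB97M-V/def2-TZVP//B3LYP-D3(BJ)/def2-SVP in the gas phase, in electronic energy, between the minima at the two ends of the path. Beside it stands a reaction energy of -7.6 kcal/mol at B3LYP-D3(BJ)/def2-SVP in the gas phase, in electronic energy, between the minima at the two ends of the path. The separated products give a reaction energy of 2.4 kcal/mol at ωB97M-V/def2-TZVP//B3LYP-D3(BJ)/def2-SVP in the gas phase, in electronic energy, between the separate, relaxed molecules of the two sides. The blind forecast of -9.0 kcal/mol for the reaction energy in electronic energy between the separate, relaxed molecules of the two sides at ωB97M-V/def2-TZVP//B3LYP-D3(BJ)/def2-SVP in the gas phase lies 11.4 kcal/mol under the calculated value.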